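`CC[CH:1]=[C:6]=O.CC(C)(C)[CH:8]=[C:7]=O`

The bonds to be made and broken lie among C1, C6, C7 and C8: `CC[CH:1]=[C:6]=O.CC(C)(C)[CH:8]=[C:7]=O>>CC[C@H:1]1[C:6](=O)[C@H:8](C(C)(C)C)[C:7]1=O`.

As drawn, from left to right, this step is a [2+2] cycloaddition of two ketenes to a cyclobutane-1,3-dione.

What are the two molecules on the left? One is ethylketene, `CC[CH:1]=[C:6]=O`. In it C1 carries an ethyl group and one hydrogen, and C6 carries a doubly bonded oxygen. The other is tert-butylketene, `CC(C)(C)[CH:8]=[C:7]=O`. In it C8 carries a tert-butyl group and one hydrogen, and C7 carries a doubly bonded oxygen.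

What stands on the right? There is one molecule, `CC[C@H:1]1[C:6](=O)[C@H:8](C(C)(C)C)[C:7]1=O`. C6 and C7 are its two ketone carbons, and C1 and C8 are drawn as stereocentres.

Which bonds are new on the product side? C1-C7 forms, and C6-C8 forms, each joining a carbon of one ketene to a carbon of the other. The ring runs C1, C6, C8, C7 and back to C1. The product ring has four members, all of them carbon.

Which bonds are gone? As drawn, C1-C6 and C8-C7 are double bonds, one in each ketene. C1-C6 drops to a single bond. C8-C7 drops to a single bond.

All energies are electronic energies in the gas phase; one set of geometries, optimised at B3LYP-D3(BJ)/def2-SVP, serves both levels; reaction energies are differences between the separate, relaxed molecules of the two sides.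

The reaction energy of this step is -32.1 kcal/mol at B3LYP-D3(BJ)/def2-SVP, -23.9 kcal/mol at B3LYP-D3(BJ)/def2-TZVP; that is a shift of +8.2 kcal/mol.

In this class, with 52 steps counted, the median shift is +6.9 kcal/mol, with eight of ten between +6.0 kcal/mol and +8.0 kcal/mol; not among those counted, this step lies over that span.

As to a further step of the class, its reaction energy at B3LYP-D3(BJ)/def2-SVP plus 6.9 kcal/mol stands for the one at B3LYP-D3(BJ)/def2-TZVP, allowing 1.1 kcal/mol, that span's farthest reach from its median; the margin tells how well the one level can stand in for the other in this class, not how accurate either is.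

Applied to this step, the rule turns -32.1 kcal/mol into -25.2 kcal/mol (plus 6.9 kcal/mol); the value computed at B3LYP-D3(BJ)/def2-TZVP is -23.9 kcal/mol, a gap of 1.3 kcal/mol, outside the margin. This step's reaction energy is better taken from ωB97M-V/def2-TZVP, which on the same geometries gives -30.7 kcal/mol.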